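Start with the groups on and next to the reacting atoms, and read them straight off the drawing: `[H]/N=[C:4](/C)[C@@:2](C)(O)[C:5](C)=[O:6]>>[H]/N=[C:4](/C)[O:6]/[C:5](C)=[C:2](\C)O`. Its class: steps of two public data sets, computed anew, in which bonds between the same elements form, break and change their order in the same pattern.

What do you see on the left? Three labelled carbons stand in a row: C4, C2 and C5. C4 is the carbon of an imine: it carries a double bond to a nitrogen with one hydrogen on it, and it carries a methyl group. C5 is the carbon of a ketone: it carries a methyl group and a double bond to O6. Between them stands C2, a stereocentre with four different neighbours: a methyl group, a hydroxyl group, C4 and C5. You are looking at a tertiary alcohol whose carbinol carbon holds an imine carbon on one side and a ketone carbon on the other.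

What must change to reach the right side? The imine unit passes from carbon to oxygen, from C2 to O6. C2-C4 breaks and C4-O6 forms in the same step. C5-O6 drops to a single bond, and C2-C5 rises to a double bond. Does any hydrogen shift? None does: the hydroxyl group stays whole on C2, and the nitrogen keeps its hydrogen. At the saddle point, the reacting atoms C2, C4, C5 and O6 form a ring of four atoms.

And what is new in the product? It is an enol with a new C2-C5 double bond, so the stereocentre at C2 is gone. C2 bears the hydroxyl group and a methyl group, C5 bears a methyl group and O6, and O6 now bridges C5 and C4.

The geometries come from B3LYP-D3(BJ)/def2-SVP; the barriers, electronic energies in the gas phase, count from the minimum at the reactant end of the path. Between M06-2X/def2-TZVP and ωB97M-V/def2-TZVP this step's barrier moves by +1.7 kcal/mol: from 73.8 kcal/mol to 75.5 kcal/mol. The class's own record, 241 steps computed alike: a median move of -0.4 kcal/mol, eight of ten from -1.3 kcal/mol to +0.7 kcal/mol: this step lies over the upper end of that span. A small median move, -0.4 kcal/mol: what counts on a next step of this class computed alike is the allowance, 1.1 kcal/mol around the barrier at M06-2X/def2-TZVP with the median added: it held in eight of ten or more of these steps. For this step the sum is 73.4 kcal/mol and the barrier at ωB97M-V/def2-TZVP 75.5 kcal/mol: 2.1 kcal/mol apart, outside the allowance; taken as it is, the barrier at M06-2X/def2-TZVP misses that at ωB97M-V/def2-TZVP by 1.7 kcal/mol; this step is one of the 241 steps counted.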